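Two bonds have to be made in `CC(=O)O/[CH:1]=[CH:8]/[CH:4]=[CH2:3].C1CC1[CH:2]=[S:6]>>CC(=O)O[C@H:1]1[CH:8]=[CH:4][CH2:3][S:6][C@H:2]1C1CC1`: C1-C2 and C3-S6. None is broken outright. C1-C8, C4-C3 and C2-S6 each drop to a single bond, and C8-C4 rises to a double bond. C1 carries the oxygen of the ester group, and C2 carries the cyclopropyl ring.

As drawn, from left to right, this step is a hetero-Diels-Alder reaction of a diene with a thiocarbonyl compound.

What does the saddle point between the two molecules look like? The transition state is endo, with cyclopropyl as the reference group, and its reacting atoms form a ring of six atoms.

How high does that saddle point stand? What follows is electronic energy at ωB97M-V/def2-TZVP on geometries from B3LYP-D3(BJ)/def2-SVP in the gas phase, with each barrier counted from the separated molecules, wherever nothing else is named. For this step the calculation arrives at a barrier that comes to 10.6 kcal/mol above the separated molecules, in electronic energy at ωB97M-V/def2-TZVP//B3LYP-D3(BJ)/def2-SVP in the gas phase.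

Does that height depend on where the count begins? With the complex as the starting point, the same saddle point carries a barrier that comes to 13.2 kcal/mol above the complex of the two partners, in electronic energy at ωB97M-V/def2-TZVP//B3LYP-D3(BJ)/def2-SVP in the gas phase. The gap between the two zeros has a second figure, taken on the method that made the geometries. Counted from the complex of the two partners the barrier in electronic energy at B3LYP-D3(BJ)/def2-SVP in the gas phase is 4.8 kcal/mol higher than counted from the separated molecules. One caution: in a basis of this size each partner borrows the other's basis functions once the two are close, which lowers the complex and the transition state by a few kcal/mol against the separated molecules (basis-set superposition).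

What becomes of the barrier when the structures stay as they are and only the energy method changes? Side by side, one set of structures, the saddle point and the minima on both sides as optimised at B3LYP-D3(BJ)/def2-SVP, gives a barrier in electronic energy above the separated molecules in the gas phase of 4.4 kcal/mol at B3LYP-D3(BJ)/def2-SVP, 8.2 kcal/mol at B3LYP-D3(BJ)/def2-TZVP, 10.0 kcal/mol at M06-2X/def2-TZVP, 11.1 kcal/mol at ωB97X-D/6-311+G(d,p) and 10.6 kcal/mol at ωB97M-V/def2-TZVP. Each of these can then be set against the method that made the geometries. Taking one method at a time, from B3LYP-D3(BJ)/def2-SVP to B3LYP-D3(BJ)/def2-TZVP//B3LYP-D3(BJ)/def2-SVP the barrier, counted from the separated molecules, rises by 3.8 kcal/mol; both barriers are in electronic energy in the gas phase. Next in the comparison, from B3LYP-D3(BJ)/def2-SVP to M06-2X/def2-TZVP//B3LYP-D3(BJ)/def2-SVP the barrier, counted from the separated molecules, rises by 5.6 kcal/mol; both barriers are in electronic energy in the gas phase. For the remaining pair, from B3LYP-D3(BJ)/def2-SVP to ωB97X-D/6-311+G(d,p)//B3LYP-D3(BJ)/def2-SVP the barrier, counted from the separated molecules, rises by 6.7 kcal/mol; both barriers are in electronic energy in the gas phase.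

Where does the step lead? The path ends in the six-membered ring of `CC(=O)O[C@H:1]1[CH:8]=[CH:4][CH2:3][S:6][C@H:2]1C1CC1`, where S6 links C3 and C2.

The step has a -35.8 kcal/mol reaction energy between the minima at the two ends of the path, in electronic energy at ωB97M-V/def2-TZVP//B3LYP-D3(BJ)/def2-SVP in the gas phase.

The same path shows a -30.1 kcal/mol reaction energy between the minima at the two ends of the path, in electronic energy at B3LYP-D3(BJ)/def2-SVP in the gas phase.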